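The drawing to read is `CC(C)C[C:3](=[O:4])/[CH:9]=[CH:6]\[O:1][SiH3:2]>>CC(C)C/[C:3]([O:4][SiH3:2])=[CH:9]/[CH:6]=[O:1]`. On the left the silyl group sits on O1, and O1 is bonded to C6. C6 carries one hydrogen and is joined by a double bond to C9, which also carries one hydrogen. C9 is bonded to C3, the ketone carbon, with O4 as its carbonyl oxygen. C3 also bears the isobutyl group. On the right the silyl group sits on O4, C3 still bears the isobutyl group, and O1 is the oxygen of an aldehyde at C6.

In this one step O4-Si2 forms and O1-Si2 breaks. C6-O1 rises to a double bond and C3-C9 rises to a double bond, while O4-C3 drops to a single bond and C9-C6 drops to a single bond. The step drawn here, read from left to right, is a 1,5-shift of a silyl group between the two oxygens of a silyl enol ether of a 1,3-dicarbonyl compound.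

From these structures one would expect Si2 to take a fifth partner readily. The forecaster pictured Si2 bound to both oxygens at the transition state. It reasoned that the two oxygens were chemically similar. It concluded that the O1-Si2 bond would lengthen while the O4-Si2 bond would shorten, with neither bond ahead of the other. A symmetric bridge would be the expected form of the transition state. The isobutyl group on C3 should do little to disturb this, and the transition state should be central. The forecaster expected the whole shift to run in a single stage, with one transition state and no intermediate. It guessed a figure for the barrier from the thought that silyl shifts of this kind should run readily.

For the numbers that come now, energies are given in electronic energy at B3LYP-D3(BJ)/def2-SVP in the gas phase and a barrier is counted from the minimum at the reactant end of the path, unless something else is named. The bond orders are of Wiberg's kind, in the IAO basis and the charges are IAO charges.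

O4-Si2 and O1-Si2 are the bonds to watch: at 25% of the stretch of the path in which the bonds change, the electronic energy at B3LYP-D3(BJ)/def2-SVP in the gas phase is 1.7 kcal/mol above the minimum at the reactant end of the path, with O4-Si2 at 2.11 Å (bond order 0.27), O1-Si2 at 1.77 Å (0.63). Next come the same two bonds: at 55% of that stretch the energy is 5.1 kcal/mol, with O4-Si2 at 1.91 Å (bond order 0.47), O1-Si2 at 1.91 Å (0.47). The path goes on beyond the point at 55% of that stretch: the energy there is still 4.5 kcal/mol above the minimum at the product end of the path. The step has a 0.6 kcal/mol reaction energy in electronic energy between the minima at the two ends of the path at B3LYP-D3(BJ)/def2-SVP in the gas phase.

How high is the barrier? The calculation gives a barrier of 4.8 kcal/mol in electronic energy above the minimum at the reactant end of the path at ωB97M-V/def2-TZVP//B3LYP-D3(BJ)/def2-SVP in the gas phase, and beside it a barrier of 5.1 kcal/mol in electronic energy above the minimum at the reactant end of the path at B3LYP-D3(BJ)/def2-SVP in the gas phase. The blind forecast of 20.0 kcal/mol for the barrier in electronic energy above the minimum at the reactant end of the path at B3LYP-D3(BJ)/def2-SVP in the gas phase was 14.9 kcal/mol too high.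

Where does the transition state lie? The blind forecast that the transition state would be central holds: at the transition state the two forming and breaking bonds stand, on average, at 50% of their change in bond order; under 40% counts as early and over 60% as late, so it is central; the per cent of the stretch measures something else, the place on the way.

And do the two bonds to silicon change together or one after the other? The blind forecast that the two bonds would change together along the path is left without a verdict here.

As for the shape of the path, the forecast that the path would run in one stage holds: along the path the bonds change in one stage.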